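The question is which bonds change in `COC[C:6](=[O:4])[SiH3:1]>>COC[C:6][O:4][SiH3:1]`, and what molecules stand on its two sides.

As drawn, from left to right, this step is a 1,2-shift of silicon from carbon to oxygen in an acylsilane.

Si1-O4 is the new bond on the product side, and Si1-C6 is gone from it. C6-O4 drops to a single bond. The reactant `COC[C:6](=[O:4])[SiH3:1]` is an acylsilane: C6 is a carbonyl carbon with three partners, namely O4 through the double bond, Si1, and the methylene carbon of a methoxymethyl group. Si1 carries three hydrogens, and O4 has no further partner. The product `COC[C:6][O:4][SiH3:1]` is a neutral siloxycarbene: C6 is drawn with two bonds, one to that methylene carbon and one to O4, and bears neither hydrogen nor charge. O4 bridges C6 and Si1, and Si1 is bound to O4 and its three hydrogens. The methoxy oxygen stands on the methylene carbon, one atom from C6, and a methyl group ends that chain.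

Electronic energies in the gas phase are used throughout; each reaction energy is taken between the reactant and the product, each at its lowest located minimum; the two levels differ in how the energy is computed, not in the structures: the geometries are those of B3LYP-D3(BJ)/def2-SVP. The reaction energy of this step is 35.6 kcal/mol at B3LYP-D3(BJ)/def2-SVP, 33.1 kcal/mol at B3LYP-D3(BJ)/def2-TZVP: a shift of -2.5 kcal/mol. Among the 105 steps counted for this class, shifts run from -4.2 kcal/mol to -3.3 kcal/mol in eight cases of ten, with a median of -3.7 kcal/mol; among those counted, this step lies over that span. On a further step of the class, the reaction energy at B3LYP-D3(BJ)/def2-TZVP is estimated as the one at B3LYP-D3(BJ)/def2-SVP less 3.7 kcal/mol, allowing 0.5 kcal/mol, as far as that span reaches from the median; the margin is on the shift between the two levels alone, not on how accurate either level is. Applied to this step, the rule turns 35.6 kcal/mol into 31.9 kcal/mol (less 3.7 kcal/mol); at B3LYP-D3(BJ)/def2-TZVP the calculation gives 33.1 kcal/mol, 1.2 kcal/mol away, outside the margin.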